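`[H]/N=[C:3](\C)[O:6][CH2:1][NH2:5]>>[O:6]=[CH2:1].[H]/N=[C:3](\C)[NH2:5]` shows an imidate ester whose oxygen carries an aminomethyl group, and it yields formaldehyde and an acetamidine. Read off the drawing, C3-N5 forms, while C3-O6 and C1-N5 break. The reacting atoms form a ring of four atoms at the transition state. For the formaldehyde and the amidine, at the product end of the path the product molecules lie side by side in one complex.

Reactant end of the path, transition state, product end: in that order, the labelled atoms' IAO charges, at B3LYP-D3(BJ)/def2-SVP, in e: C3 0.35, 0.37, 0.27; O6 -0.34, -0.54, -0.37; C1 0.07, 0.09, 0.15; N5 -0.56, -0.31, -0.49. N5 is the nitrogen of the amino group, bonded to the methylene carbon in the reactant and to the imidate carbon in the amidine; O6 is the ester oxygen between these two carbons, and it ends as the carbonyl oxygen of formaldehyde. For these two atoms the calculation finds that N5 is more positive at the transition state than at either end of the path: by 0.25 e than at the reactant end, by 0.18 e than at the product end; O6 is more negative at the transition state than at either end of the path: by 0.20 e than at the reactant end, by 0.17 e than at the product end.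

Again reactant end, transition state, product end of the path: the Wiberg orders (IAO basis, at B3LYP-D3(BJ)/def2-SVP) of the bonds that change: C3-N5 0.00, 0.65, 1.14; C3-O6 1.02, 0.50, 0.00; C1-N5 1.04, 0.91, 0.04; C1-O6 0.95, 1.09, 1.95. C3-N5 joins the amino nitrogen to the carbon that bears the methyl group and the imine nitrogen, and C1-N5 is the bond of that same nitrogen to the methylene group. In the computed orders, of the bonds that form or break, C3-N5, which forms, has come furthest at the transition state, 57% of its change in bond order, and C1-N5, which breaks, least, 13%. A synchronicity of 1 would mean that the bonds that form or break (C3-N5, C3-O6 and C1-N5) have all gone through the same share of their change in bond order at the transition state; it is 0.66, and the bonds that only change their order are not counted in it. The transition state has a single imaginary frequency of 512i cm-1; of the stretching of the three forming and breaking bonds in that mode C3-O6 and C3-N5 make up the largest shares, 48% and 48%. The Wiberg orders of an atom's own changing bonds, summed at the reactant end of the path, then at the transition state, then at the product end: N5 (C3-N5 and C1-N5): 1.04, 1.56, 1.18, with its highest value at the transition state; O6 (C3-O6 and C1-O6): 1.97, 1.59, 1.95, with its lowest value at the transition state. Where a labelled nitrogen or oxygen atom with two or more changing bonds is more positive at the transition state than at either end of the path, the sum of these bonds' orders is highest at the transition state, by 0.10 or more against both ends, in 97 of every 100 such atoms in the steps computed for this set as this one was, neither highest nor lowest by that much in 2, and lowest in 1; N5 belongs to the 97 with the highest sum at the transition state. For this exchange of oxygen for nitrogen at the imidate carbon the calculation gives a 47.5 kcal/mol barrier in electronic energy above the minimum at the reactant end of the path at ωB97M-V/def2-TZVP//B3LYP-D3(BJ)/def2-SVP in the gas phase.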